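What happens in `C[N+:9](=[CH2:6])[N-:4]C(=O)C(F)(F)F.CN(C)C(=O)[C:3]#[CH:2]>>CN(C)C(=O)[C:3]1=[CH:2][N:4](C(=O)C(F)(F)F)[N:9](C)[CH2:6]1`, how high is the barrier, and what does the transition state look like?

The forecaster reasoned that the trifluoroacetyl group on N4 would draw electron density out of the dipole and lower its highest occupied orbital. It reasoned that the dimethylamide group would lower the lowest unoccupied orbital of the alkyne. Before we follow that thought any further, let us name what is on the page.

As drawn, from left to right, this step is a 1,3-dipolar cycloaddition of an azomethine imine to an alkyne.

Partner A is `[CH2:6]=[N+:9](C)[N-:4]C(=O)C(F)(F)F`, which bears N4, C6 and N9, and partner B is `[CH:2]#[C:3]C(=O)N(C)C`, which bears C2 and C3. In partner A the positive charge is drawn on N9, which also bears a methyl group. On one side of N9 lies the methylene end C6, and on the other lies N4, which has the negative charge and the trifluoroacetyl group. In partner B the dimethylamide group stands on C3, and C2 is the terminal carbon of the triple bond. Two bonds form, C6-C3 and N4-C2. In the drawn product C3-C2 is a double bond and C6-N9 is a single bond. The product contains a five-membered ring.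

Now back to the forecaster, who had only these drawings to go on. The forecaster judged both partners to be electron-poor and the orbital matching to be moderate. It therefore expected that matching to push the barrier up somewhat.

Next came the two ends of the dipole. The forecaster reasoned, mistakenly on both counts, that conjugation with the carbonyl would make C3 electrophilic and that C6 would be the more nucleophilic end; in fact that conjugation makes C2 the electrophilic carbon of the alkyne, and the nucleophilic end of an azomethine imine is the terminal nitrogen, here N4. On the same mistaken premises, the forecaster thought that the acylated N4 would be a weaker nucleophile and that C2 would be less polarized. C6-C3 should therefore be the shorter forming bond at the transition state, and N4-C2 should be the longer one.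

Last came the position of the saddle point along the path. The forecaster reasoned that two pi bonds would become two sigma bonds and that the step would be strongly exothermic. It concluded that the transition state should be early, with both forming bonds still long and the alkyne only slightly bent.

With those expectations written down, we can open the calculation, and the height of the climb comes first. What follows is electronic energy at ωB97X-D/def2-TZVP on geometries from B3LYP-D3(BJ)/def2-SVP in the gas phase, with each barrier counted from the separated molecules, wherever nothing else is named. In the calculation, on the geometries optimised at B3LYP-D3(BJ)/def2-SVP, the saddle point's and those of the minima on both sides, the barrier in electronic energy above the separated molecules in the gas phase comes to 2.2 kcal/mol at B3LYP-D3(BJ)/def2-SVP, 6.6 kcal/mol at B3LYP-D3(BJ)/def2-TZVP, 6.5 kcal/mol at M06-2X/6-311+G(d,p), 7.5 kcal/mol at ωB97X-D/6-311+G(d,p) and 9.2 kcal/mol at ωB97X-D/def2-TZVP. The blind forecast of 13.0 kcal/mol for the barrier in electronic energy above the separated molecules at ωB97X-D/def2-TZVP//B3LYP-D3(BJ)/def2-SVP in the gas phase proved 3.8 kcal/mol too high.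

You may also like to see what makes up that climb. On the orbital side, the gap from the HOMO of partner A to the LUMO of partner B at B3LYP-D3(BJ)/def2-SVP, 5.8 eV, is larger than the gap from the HOMO of partner B to the LUMO of partner A at B3LYP-D3(BJ)/def2-SVP, 4.5 eV. As for the cost of deforming the molecules, the electronic distortion energy of partner A at B3LYP-D3(BJ)/def2-SVP in the gas phase, 13.5 kcal/mol, is larger than that of partner B, 8.6 kcal/mol. The two partners then meet with an electronic interaction energy of -19.9 kcal/mol between the two distorted partners at the transition state at B3LYP-D3(BJ)/def2-SVP in the gas phase. By bond order is meant the Wiberg bond order in the IAO basis, by charge the IAO charge, at B3LYP-D3(BJ)/def2-SVP. As for the charge between them, partner A has given up 0.06 e of charge at the transition state, and partner B has taken up 0.06 e of charge at the transition state. Over the whole step the calculation arrives at a reaction energy of -60.6 kcal/mol between the separate, relaxed molecules of the two sides, in electronic energy at ωB97X-D/def2-TZVP//B3LYP-D3(BJ)/def2-SVP in the gas phase.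

Now look at the saddle point itself, which has a single imaginary frequency of 329i cm-1. Take the carbon-carbon contact to begin with: the optimised structure has C6-C3 measuring 2.24 Å at the transition state. The forecast of 2.15 Å for C6-C3 proved 0.09 Å too short, which counts as a hit. On the nitrogen side the same structure has N4-C2 measuring 2.22 Å. The forecast of 2.45 Å for N4-C2 proved 0.23 Å too long. For comparison, the finished ring has C6-C3 measuring 1.51 Å at the product end of the path and N4-C2 measuring 1.40 Å.

That leaves your last question: how far along is the saddle point? The new bonds show C6-C3 with a bond order of 0.28 at the transition state and N4-C2 with a bond order of 0.28. The bonds already present in the partners show C6-N9 with a bond order of 1.46 and C3-C2 with a bond order of 2.48. Along the path the bonds change in one stage. At the transition state, C6-C3 and N4-C2 are about equally far along, with a synchronicity of 0.94 at the transition state. In terms of progress, C6-C3 has made 28% of its change in bond order at the transition state, and N4-C2 has made 25% of its change in bond order. On average the two forming bonds stand at 27% of their change in bond order. The blind forecast that the transition state would be early holds: the saddle point is early.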